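Begin with me at the reactant end of the path, before any bond has started to change. You have two molecules in front of you, and the step as drawn is `[CH:2]#[N+:1][NH-:3].C/[CH:7]=[CH:4]/C=O>>C[C@H:7]1[NH:3][N:1]=[CH:2][C@@H:4]1C=O`. As drawn, from left to right, this step is a 1,3-dipolar cycloaddition of a nitrile imine to an alkene.

What do you have on the left? Take `[CH:2]#[N+:1][NH-:3]`, a chain of three atoms. C2 is joined to N1 by a triple bond, and N1 is joined to N3 by a single bond. N1 carries a formal positive charge and N3 a formal negative charge. What sits on the ends of that chain? One hydrogen on C2 and one hydrogen on N3: neither end bears a carbon substituent.

Now look at the partner, `C/[CH:7]=[CH:4]/C=O`. Its reacting part is the carbon-carbon double bond between C7 and C4. Which groups sit there? C7 bears a methyl group and a hydrogen. C4 bears an aldehyde group and a hydrogen, which places the carbonyl right next to a reacting carbon. The methyl group and the aldehyde group are drawn on opposite sides of the double bond.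

Which bonds must change on the way to `C[C@H:7]1[NH:3][N:1]=[CH:2][C@@H:4]1C=O`? Two bonds form. C2-C4 forms, joining the carbon end of the chain to the carbon that bears the aldehyde group. N3-C7 forms, joining the nitrogen end of the chain to the carbon that bears the methyl group. In the same step, C2-N1 drops to a double bond and C4-C7 drops to a single bond. N1-N3 is drawn as a single bond on both sides of the arrow, and no bond breaks as drawn.

What does the product look like? Walk round its ring of five atoms: C7, N3, N1, C2, C4, which makes three carbons and two nitrogens. N1 and C2 share the one double bond of the ring, and the formal charges are gone. N3 and C2 each still carry their hydrogen. C4 holds the aldehyde group, C7 holds the methyl group, and both of these carbons are drawn as stereocentres.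

And between the two ends? At the saddle point the reacting atoms form a ring of five atoms.

A bond's progress is the share made of its change in Wiberg bond order from end to end of the path; the energies, electronic, in the gas phase, at B3LYP-D3(BJ)/def2-SVP, count from the complex of the two partners. 11.1 kcal/mol up to the saddle point, -48.9 kcal/mol from end to end of the path. At the saddle point C2-C4 measures 2.35 Å (bond order 0.23) and N3-C7 measures 2.30 Å (bond order 0.26). At the saddle point the two forming bonds have come 25% of their way on the mean; its class, 273 steps computed alike, has a median of 23%, with eight of ten from 19% to 26%: this step lies at the upper edge of that span, within a point of its end. Halved at the median of their reaction energies, -56.0 kcal/mol, these steps show a median of 22% at the saddle points of the more downhill half and of 25% in the other half: in this class the bonds have come less far at the saddle points of the more downhill steps; this step is of the less downhill half. Beside two other classes computed alike, from the most downhill on, each with its median reaction energy and the median of how far the bonds have come at its saddle points: this step's class, 273 steps: -56.0 kcal/mol, 23%; a hetero-Diels-Alder reaction of a diene with a heterodienophile, 614 steps: -15.4 kcal/mol, 43%; a Chugaev elimination, 42 steps: +2.6 kcal/mol, 45%. In this step's class the bonds have come within 4 points of the class's median in eight of ten or more of the steps: so much to allow for on a next step of the class; less far the more downhill that next step is.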